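`COC(=O)[C:6](S(C)(=O)=O)=[N+:3]=[N-:1].c1cc([C:9]#[CH:7])ccn1`

Two groups sit on C6, the carbon of the diazo unit in `COC(=O)[C:6](S(C)(=O)=O)=[N+:3]=[N-:1].c1cc([C:9]#[CH:7])ccn1>>COC(=O)[C@@:6]1(S(C)(=O)=O)[N:3]=[N:1][C:9](c2ccncc2)=[CH:7]1`: a methyl ester group, bonded through its carbonyl carbon, and a methylsulfonyl group, bonded through sulfur. C6 carries no hydrogen, and the chain of the diazo compound runs from it through N3 to the terminal nitrogen N1. The second molecule is a terminal alkyne: C7 carries one hydrogen, and C9 carries a pyridine ring, attached at the ring carbon opposite the ring nitrogen. In the reaction the two molecules join at both ends of the three-atom chain C6, N3, N1. The new bond C6-C7 forms between the diazo carbon and the hydrogen-bearing alkyne carbon, and the new bond N1-C9 forms between the terminal nitrogen and the pyridine-bearing alkyne carbon. In the same step C6-N3 drops to a single bond and C7-C9 drops to a double bond. The product contains a new ring of five atoms, in which C6 is a saturated carbon with four single bonds and C7 and C9 are the two alkene carbons. A card (the numbers of one class's reactions, counted together) of this reaction's class rests on 31 reactions that we have computed ourselves; each is, as drawn, a 1,3-dipolar cycloaddition of a diazo compound to an alkyne; without exception they pair a diazo compound with a terminal alkyne; the card takes, of each reaction, the path that bonds the substituted carbon of the alkyne to the nitrogen end of the dipole. The level is ωB97M-V/def2-TZVP//B3LYP-D3(BJ)/def2-SVP in the gas phase, the energies are electronic, and a barrier counts from the separated molecules. Half of the card's barriers lie under 15.5 kcal/mol, half over it; the middle eight tenths reach from 10.4 kcal/mol to 18.7 kcal/mol. With each member left out in turn, the median of the others misses its barrier by 2.5 kcal/mol on the mean and comes within two kcal/mol for 55% of them. This reaction's own estimate, made without it, is 15.4 kcal/mol. Computed, this reaction's barrier comes to 21.5 kcal/mol. This reaction's barrier falls over the upper end of the span of eight of ten of the card's barriers. The estimate came out 6.1 kcal/mol too low, a miss larger than the card's mean error of 2.5 kcal/mol. At the saddle point, for C6-C7 eight of ten of the card's reactions have 2.17 Å to 2.25 Å, the card estimates 2.23 Å, and the calculation gives 2.12 Å; for N1-C9 eight of ten of the card's reactions have 2.26 Å to 2.41 Å, the card estimates 2.36 Å, and the calculation gives 2.34 Å.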